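The question: for the step `c1(=O)c2c(cccc2)n[n:4]n1CC(=O)Nn1c(ccc1C)C.C[CH2:3][Br:5]>>C(=O)(Nn1c(C)ccc1C)Cn1c(=O)c2c(cccc2)n[n+:4]1[CH2:3]C.[Br-:5]`, what is the barrier, and how long are N4-C3 and C3-Br5 in the transition state?

At first sight the forecaster thought that neutral N4 would attack C3 from the back and expel bromide. It reasoned that the resulting cation and anion would make this separation of charge costly. The forecaster judged N4 a poor nucleophile. It argued that the carbonyl group and the adjacent nitrogens should drain the ring of electrons. Alkylation should also place positive charge next to the substituted ring nitrogen. The methyl group of the bromoethane should add a penalty as well. Some help was expected from bromide as a good leaving group. The amide hydrogen might also reach the departing bromide and stabilise its growing negative charge. The forecaster concluded that this help would offset the costs only in part. It reasoned that the transition state should look like the ionic product. It expected C3-Br5 to be greatly stretched. It expected N4-C3 to be largely formed and to stay noticeably longer than a finished bond.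

In the drawn substrate, N4 stands in a six-membered ring between two nitrogens, and one of them carries the side chain with the amide group. In the drawn step N4-C3 forms and C3-Br5 breaks.

The step is a substitution of halide by the ring nitrogen of a pyridine-type heteroarene. Both geometries and energies were obtained with a neural network potential named OrbMol v2. The zero is the two partners' complex, in gas-phase electronic energy, where nothing else is named.

The height of the step comes first. The calculation gives a 43.6 kcal/mol barrier; the blind guess of 35.0 kcal/mol for the barrier lies 8.6 kcal/mol under the calculated value. The path started from one starting conformer.

Next comes the geometry of the saddle point, which has an angle N4-C3-Br5 of 159° in the transition state. Charges and Wiberg bond orders come from GFN2-xTB.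

The new bond is N4-C3. The cation shows N4-C3 of length 1.49 Å at the product end of the path. The saddle point shows N4-C3 of length 1.84 Å at the transition state; the guess of 1.97 Å for N4-C3 is 0.13 Å longer than the calculated value. The same structure carries N4-C3 with a bond order of 0.54.

The bond that breaks is C3-Br5. The bromoethane shows C3-Br5 measuring 1.95 Å in the path's first minimum. The saddle point carries C3-Br5 with a bond order of 0.27 in the transition structure. Its computed geometry shows C3-Br5 at 2.69 Å at the saddle point; the forecast of 2.60 Å for C3-Br5 is 0.09 Å shorter than the calculated value. The potential approximates ωB97M-V in def2-TZVPD.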